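`c1ccc([C:3]#[N+:4][S-:1])cc1.CCO[C:8](C)=[CH2:7]`

C3-C7 and S1-C8 are the two bonds that have to be made in `c1ccc([C:3]#[N+:4][S-:1])cc1.CCO[C:8](C)=[CH2:7]>>CCO[C@@:8]1(C)[S:1][N:4]=[C:3](c2ccccc2)[CH2:7]1`. As drawn, no bond is broken outright in this step: C3-N4 drops from a triple to a double bond, and C7-C8 drops to a single bond. The molecule `c1ccc([C:3]#[N+:4][S-:1])cc1` carries S1 and C3 at the two ends of a chain through N4, with a phenyl ring on C3. Its partner `CCO[C:8](C)=[CH2:7]` presents the methylene end C7 to C3 and the substituted carbon C8 to S1.

The comparison exchanges one group. In `CCO[C:8](C)=[CH2:7]` C8 bears an ethoxy group beside its methyl group, and in `C[C:8](C1CC1)=[CH2:7]` a cyclopropyl group stands in that place. The varied group therefore sits directly on an atom that gains a bond, C8, and C8 is in turn joined to C7, the carbon that takes up C3. Two questions are open. How high is the barrier with each group? And does the exchange on C8 reach S1-C8 alone, or C3-C7 as well?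

As for the energies, here the level is ωB97M-V/def2-TZVP//B3LYP-D3(BJ)/def2-SVP in the gas phase, energies are told in electronic energy and a barrier is measured from the separated molecules, save where something else is named. In the calculation, going from the cyclopropyl member to the ethoxy member raises the barrier in electronic energy above the separated molecules at ωB97M-V/def2-TZVP//B3LYP-D3(BJ)/def2-SVP in the gas phase by 2.6 kcal/mol, from 10.5 kcal/mol to 13.1 kcal/mol. Beside that pair stands a second one: the barrier in electronic energy above the separated molecules at B3LYP-D3(BJ)/def2-SVP in the gas phase for the ethoxy member, 6.4 kcal/mol, is higher than that for the cyclopropyl member, 5.1 kcal/mol.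

Now the two saddle points, taken bond by bond. The bond to look at next is S1-C8, the one that ends on the carbon carrying the varied group. Here S1-C8 at the transition state of the cyclopropyl member, 2.90 Å, is shorter than that bond at the transition state of the ethoxy member, 3.06 Å. Then comes the bond at the methylene end, where C3-C7 at the transition state of the cyclopropyl member, 2.22 Å, is longer than that bond at the transition state of the ethoxy member, 2.17 Å.

By bond order is meant the Wiberg bond order in the IAO basis, at B3LYP-D3(BJ)/def2-SVP. How far has each new bond come in the two members? For the optimised structures, the two members are about the same in the share of its change in bond order that C3-C7 has made and the share of its change in bond order that S1-C8 has made, all at the transition state. Along the path, the transition state is early in both members.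

The step ends in `CCO[C@]1(C)CC(c2ccccc2)=NS1` and `C[C@@]1(C2CC2)CC(c2ccccc2)=NS1`, and for that end the reaction energy in electronic energy between the separate, relaxed molecules of the two sides at ωB97M-V/def2-TZVP//B3LYP-D3(BJ)/def2-SVP in the gas phase for the ethoxy member, -48.5 kcal/mol, is higher than that for the cyclopropyl member, -52.0 kcal/mol.

And the S1-C8 distance at the transition state, does it go along with the barrier in this pair?

In this pair the lower barrier in electronic energy above the separated molecules at ωB97M-V/def2-TZVP//B3LYP-D3(BJ)/def2-SVP in the gas phase goes with the shorter S1-C8 distance at the transition state.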